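`[H]/N=[C:2](/C)[NH2:3].C/[N:5]=[CH:1]/O`

Which of the bonds C1-N3, N5-C2, C2-N3 and C1-N5 have to be made, and which broken, in `[H]/N=[C:2](/C)[NH2:3].C/[N:5]=[CH:1]/O>>[H]/N=[C:2](/C)[N:5](C)[C@H:1](O)[NH2:3]`? This step is classed by the bonds that change in it: two carbon-nitrogen bonds form, a carbon-nitrogen bond breaks and a carbon-nitrogen double bond becomes a single bond; the other members are steps that start from two molecules, taken from a public data set and computed anew, that share this pattern. In the steps of one class the same bonds change and the same ones share an atom; the members have at most 10 non-hydrogen atoms. C1-N3 and N5-C2 have to be made, C2-N3 has to be broken, and C1-N5 drops to a single bond. One molecule, `[H]/N=[C:2](/C)[NH2:3]`, is an amidine: C2 carries a methyl group, a double bond to a nitrogen with one hydrogen, and a single bond to the amino nitrogen N3, which has two hydrogens. The other molecule, `C/[N:5]=[CH:1]/O`, has its carbon-nitrogen double bond between C1 and N5; N5 carries a methyl group, and C1 carries one hydrogen and a hydroxyl group. All three species are drawn neutral. The amino nitrogen N3 is the atom that changes its carbon: it is bonded to C2 in the amidine and to C1 in the product. At the saddle point the reacting atoms C1, N3, C2 and N5 form a ring of four atoms. The product, `[H]/N=[C:2](/C)[N:5](C)[C@@H:1]([NH2:3])O`, is one molecule: C1 now bears the hydroxyl group, one hydrogen, N3 and N5, and is drawn as one stereocentre; N5 bears its methyl group, C1 and C2 and no hydrogen; C2 bears N5 where it bore N3. One level throughout, B3LYP-D3(BJ)/def2-SVP, geometries and harmonic frequencies included; 298.15 K, ideal gases at 1 atm each; in this class two molecules meet at the saddle point; each barrier is taken from the separated molecules. Zero-point energy, thermal enthalpy and entropy all change on the way up; the first two changes, and minus the temperature times the third, make the electronic barrier a free energy of activation. A correction of +13.8 kcal/mol leads from this step's barrier of 49.6 kcal/mol in electronic energy to 63.4 kcal/mol in free energy. At the saddle point the two partners travel and tumble as one body; the free motion that is lost shows in the entropy term, +13.9 kcal/mol by itself. Among 102 steps of this class the correction runs from +12.0 kcal/mol to +15.1 kcal/mol in four cases of five, with +13.9 kcal/mol as its median; the step told here lies inside that range. With only the electronic barrier of a further step in hand: add 13.9 kcal/mol, keep 1.9 kcal/mol as margin; at least four of five counted steps lay inside. Checked on this step itself: 63.5 kcal/mol from the rule, 63.4 kcal/mol from the calculation, a distance of 0.1 kcal/mol, inside the margin.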